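Look at what sits on the reacting atoms in the reaction as drawn: `CC(C)C[C:5]1=[C:1](Cl)[CH2:3][S:8](=O)(=O)[CH2:6]1>>CC(C)C[C:5]([C:1](Cl)=[CH2:3])=[CH2:6].O=[S:8]=O`. What do you find on the carbons? C1 carries a chlorine atom. C5, the other end of the ring double bond, carries an isobutyl group, joined through that group's own methylene carbon. C3 and C6 are plain methylene carbons, each with two hydrogens and nothing beyond its ring bonds. And S8? It stands between those two methylene carbons and carries two oxygen atoms, each drawn with a double bond. You can see that the two sides of the ring differ as drawn: C3 has the chlorine-bearing C1 next to it, while C6 has C5, with its isobutyl group, next to it.

The step drawn here, read from left to right, is a cheletropic loss of sulfur dioxide from a 3-sulfolene to a diene.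

Now count the atoms of the starting molecule, `CC(C)C[C:5]1=[C:1](Cl)[CH2:3][S:8](=O)(=O)[CH2:6]1`. Its ring has five members: C5, C1, C3, S8 and C6. It holds one carbon-carbon double bond, between C1 and C5, and it bears no formal charge.

What has to happen to reach the right-hand side? Two bonds break, C3-S8 and C6-S8. Both end at the sulfur, and S8 departs with its two oxygen atoms as `O=S=O`. No new bond forms between atoms that were apart; the remaining changes lie in the carbon skeleton. C3-C1 rises to a double bond. C5-C6 rises to a double bond. C1-C5 drops to a single bond.

Where does that leave the four carbons? They now form an open chain, C3, C1, C5, C6, in the diene `[CH2:3]=[C:1](Cl)[C:5](=[CH2:6])CC(C)C`, with a double bond at each end of the chain and a single bond at its centre. And the groups? The chlorine atom stays on C1 and the isobutyl group stays on C5, so in the diene these two groups stand on the two inner carbons, joined by C1-C5. C3 and C6 are now the two terminal methylene groups. One molecule goes in and two come out, the diene and sulfur dioxide, and you find no formal charge on either.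

At B3LYP-D3(BJ)/def2-SVP in the gas phase: electronic energies, counted from the minimum at the reactant end of the path; a bond's progress is the share made of its change in Wiberg bond order between the path's two ends. 20.9 kcal/mol is the barrier, +2.9 kcal/mol the reaction energy. The saddle point in numbers: C3-S8 2.23 Å (bond order 0.39) and C6-S8 2.40 Å (bond order 0.31). There the two breaking bonds have come 55% of their way on the mean; in its class, 408 steps computed alike, the median is 54% and eight of ten lie between 50% and 58%: this step lies inside that span. These steps split at their median reaction energy, +1.1 kcal/mol: the half with the lower reaction energies has its saddle points at a median of 54%, the other half at 55%: within a point of each other: in this class the two halves do not part; this step is of the half with the higher reaction energies. Three classes, computed alike and ordered by their median reaction energies, each with that median and, behind it, the median of how far the bonds have come at its saddle points: a 1,3-dipolar cycloaddition of a nitrone to an alkyne, 223 steps: -43.3 kcal/mol, 31%; a 1,3-dipolar cycloaddition of an azide to an alkene, 434 steps: -21.0 kcal/mol, 35%; this step's class, 408 steps: +1.1 kcal/mol, 54%. In this step's class the bonds have come within 4 points of the class's median in eight of ten or more of the steps: so much to allow for on a next step of the class. Oxidised sulfur needs a larger basis than def2-SVP. With the geometries unchanged, a better level, ωB97M-V/def2-TZVP, gives this step a barrier of 34.9 kcal/mol and a reaction energy of +14.9 kcal/mol. At ωB97M-V/def2-TZVP the median reaction energy for this step's class would be about +14 kcal/mol in place of +1.1 kcal/mol.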